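The cyclopropyl member is drawn as `CC(=O)[N-:3]/[N+:4](C)=[N:8]/C1CC1.Br[C:9]#[CH:2]>>CC(=O)[N:3]1[N:4](C)[N:8](C2CC2)[CH:2]=[C:9]1Br`, and the difluoromethyl member as `CC(=O)[N-:3]/[N+:4](C)=[N:8]/C(F)F.Br[C:9]#[CH:2]>>CC(=O)[N:3]1[N:4](C)[N:8](C(F)F)[CH:2]=[C:9]1Br`.

Taken from left to right as drawn, the one reaction is a 1,3-dipolar cycloaddition of an azimine to an alkyne and so is the other.

Both members share one alkyne partner, bromoacetylene, with bromine on C9 and hydrogen on C2, and both azimines carry an acetyl group on N3 and a methyl group on N4. On the left-hand side of each reaction stand two separate molecules: this alkyne and an open chain of three nitrogens, N3, N4 and N8, with a formal negative charge on N3, a formal positive charge on N4 and a double bond between N4 and N8. On the right-hand side stands one molecule, a ring of five atoms made up of N3, N4, N8, C2 and C9. The ring has two bonds that the left-hand side lacks: N8-C2 forms and N3-C9 forms. No bond is lost outright: N8-N4 drops to a single bond, C2-C9 is a triple bond on the left and a double bond on the right, and the formal charges are gone. The one group changed is the substituent on N8: a cyclopropyl ring in the cyclopropyl member, a difluoromethyl group in the difluoromethyl member. On both sides it sits directly on N8, an atom whose bonds change, joined to it through carbon.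

The four reaction energies are electronic energies, computed for the gas phase; both reaction energies are defined alike: the difference between the separate, relaxed molecules of the two sides, with the left-hand side subtracted; lower means more negative or less positive, and a lower member is named only where the two differ by more than 1.0 kcal/mol; structures are not part of the comparison: reactants and products are those optimised at B3LYP-D3(BJ)/def2-SVP for both levels.

At B3LYP-D3(BJ)/def2-SVP the reaction energy of the cyclopropyl member is -66.1 kcal/mol and that of the difluoromethyl member -71.1 kcal/mol: the difluoromethyl member is lower in reaction energy by 5.0 kcal/mol.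

The reaction energies at ωB97M-V/def2-TZVP are -65.6 kcal/mol (the cyclopropyl member) and -71.0 kcal/mol (the difluoromethyl member): a difference of 5.4 kcal/mol, and the difluoromethyl member lies lower.

Run the difluoromethyl member's reaction forwards and the cyclopropyl member's backwards, on paper: the energy of that exchange is the difluoromethyl member's reaction energy less the cyclopropyl member's.

The step from B3LYP-D3(BJ)/def2-SVP to ωB97M-V/def2-TZVP changes the reaction energy of the cyclopropyl member by +0.5 kcal/mol and that of the difluoromethyl member by +0.1 kcal/mol; the difference reads -5.0 kcal/mol at B3LYP-D3(BJ)/def2-SVP and -5.4 kcal/mol at ωB97M-V/def2-TZVP and so changes by 0.4 kcal/mol.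

For 570 pairs from 377 reactions of the class, by size, reaction energies shift by 1.6 kcal/mol in the median and differences change by 1.1 kcal/mol; eight in ten differences change by no more than 2.0 kcal/mol; of 447 pairs with a lower member at B3LYP-D3(BJ)/def2-SVP, that member is still the lower at ωB97M-V/def2-TZVP in 417, the other one in 1, and the call is too close in 29; this pair was itself counted.

On a further pair from this class, the difference at ωB97M-V/def2-TZVP can be put equal to the one at B3LYP-D3(BJ)/def2-SVP, a rule that is off by 2.0 kcal/mol or less eight times out of ten; the ranking is kept in 417 of 447 ranked pairs; the 1.1 kcal/mol of a difference compares with 1.6 kcal/mol for a reaction energy on its own: larger, though not double; the 2.0 kcal/mol reflects how the differences scatter, not how accurate either level is.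

Carried over unchanged, this pair's difference would be off by 0.4 kcal/mol, within the 2.0 kcal/mol allowed; the ranking is the same both times: the difluoromethyl member lies lower at B3LYP-D3(BJ)/def2-SVP and at ωB97M-V/def2-TZVP.

How often such an estimate holds was counted on some computed cases of the class; for further cases it may hold less often.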